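State which bonds are made and broken in the step `C[C:9]#[N+:2][CH2-:6].C1C[C:5](=[O:4])C1>>C[C:9]1=[N:2][CH2:6][O:4][C:5]12CCC2`, and what the calculation gives for its two sides. The step drawn here, read from left to right, is a 1,3-dipolar cycloaddition of a nitrile ylide to a carbonyl group. The bonds to be made are C9-C5 and C6-O4. No pair of atoms bonded on the left comes apart, and C5-O4 drops to a single bond. The left side holds two molecules. The nitrile ylide `[CH2-:6][N+:2]#[C:9]C` carries a methyl group on C9, a formal positive charge on N2 and a formal negative charge on the methylene end C6. Its partner is cyclobutanone, `[O:4]=[C:5]1CCC1`, a ketone in a four-membered ring. Its carbonyl carbon is C5 and its carbonyl oxygen is O4. The right side holds one neutral molecule, `C[C:9]1=[N:2][CH2:6][O:4][C:5]12CCC2`. Its new ring has five members, one oxygen and one nitrogen among them, and shares one carbon with the four-membered ring. That shared carbon is C5. The carbon-nitrogen triple bond of the ylide is drawn as a double bond in the product, and both formal charges are gone. The class is one in which two molecules become one; for both reaction energies the reactant side's energy is taken off the product side's: a difference between the separate, relaxed molecules of the two sides; a single level serves throughout, B3LYP-D3(BJ)/def2-SVP in the gas phase, for geometries and harmonic frequencies too; 298.15 K, every species an ideal gas at 1 atm. For this step the calculation gives a reaction energy of -54.3 kcal/mol in electronic energy and of -33.7 kcal/mol in free energy: its correction is +20.6 kcal/mol. The entropy term alone comes to +16.2 kcal/mol: the product is one molecule where two moved and turned freely, and that motion is now vibration; beside the entropy term stands +4.4 kcal/mol of zero-point energy and thermal enthalpy. Over 22,021 computed steps of every class in which two molecules become one (up to 28 non-hydrogen atoms), the middle one of the corrections is +18.1 kcal/mol; four in five stay between +16.1 kcal/mol and +19.7 kcal/mol; without a class to go by, the estimate is the electronic reaction energy plus 18.1 kcal/mol, give or take 2.0 kcal/mol. That count is mostly of cycloadditions, though, and a whole class of any kind can lie outside its margin, often at about 15 kcal/mol. Narrowed to this class (51 counted steps) the median correction is +19.9 kcal/mol and four in five fall between +18.4 kcal/mol and +20.6 kcal/mol; this step's own correction lies at the upper end of that range. The reaction energy in free energy of a further step of this class is estimated by its electronic reaction energy plus 19.9 kcal/mol, the margin being 1.5 kcal/mol, as far as that range reaches from the median; the two margins come from how far the corrections scatter; the error of the level itself is in neither. Worked on this step, the rule by the count of molecules gives -36.2 kcal/mol; computed: -33.7 kcal/mol; 2.5 kcal/mol apart, outside the count's margin of 2.0 kcal/mol. The class's rule yields -54.3 kcal/mol plus 19.9 kcal/mol, that is -34.4 kcal/mol, and leaves 0.7 kcal/mol to the computed -33.7 kcal/mol: inside the class's margin of 1.5 kcal/mol; the nearer estimate is the class's.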